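`C[C:1](C)=[S+:4][O-:5].C[C:6]#[C:9]c1cc(F)cc(F)c1`

Let us start with what sits where. C1 carries two methyl groups and is double-bonded to S4. S4 bears a formal positive charge and is bonded to O5, which bears a formal negative charge. In the other partner, a triple bond joins C6 and C9; C6 carries a methyl group and C9 carries a phenyl ring with two fluorine atoms. We write the reaction on the board as drawn: `C[C:1](C)=[S+:4][O-:5].C[C:6]#[C:9]c1cc(F)cc(F)c1>>C[C:1]1(C)[S:4][O:5][C:6](C)=[C:9]1c1cc(F)cc(F)c1`. As drawn, from left to right, this step is a 1,3-dipolar cycloaddition of a sulfine (a thiocarbonyl oxide) to an alkyne.

Reading across the arrow, C1-C9 forms and O5-C6 forms, so a ring closes through C1, S4, O5, C6 and C9. C1-S4 drops to a single bond, and C9-C6 is drawn as a double bond in the product. At the saddle point, the reacting atoms form a ring of five atoms. That saddle point and the minima on both sides were optimised at B3LYP-D3(BJ)/def2-SVP, and every other level is a single point on those geometries. So we have two questions for the board. How high is the barrier at each level? And how far apart do the levels put it?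

We need one convention for the energies: barriers are counted from the complex of the two partners; unless something else is named they are given in electronic energy, in the gas phase, at B3LYP-D3(BJ)/def2-SVP. Let us take the differences in barrier now, one after another. In electronic energy in the gas phase, the change from B3LYP-D3(BJ)/def2-SVP to B3LYP/6-31G(d)//B3LYP-D3(BJ)/def2-SVP raises the barrier, counted from the complex of the two partners, by 1.3 kcal/mol. Next on the board comes the second difference. In electronic energy in the gas phase, the change from B3LYP-D3(BJ)/def2-SVP to PBE0-D3(BJ)/def2-TZVP//B3LYP-D3(BJ)/def2-SVP raises the barrier, counted from the complex of the two partners, by 4.0 kcal/mol. Then we turn to the third. In electronic energy in the gas phase, the change from B3LYP-D3(BJ)/def2-SVP to ωB97X-D/6-311+G(d,p)//B3LYP-D3(BJ)/def2-SVP raises the barrier, counted from the complex of the two partners, by 5.8 kcal/mol.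

Now for the barriers themselves, beginning from the geometry's own level. Here the calculation has a 23.2 kcal/mol barrier in electronic energy above the complex of the two partners at B3LYP-D3(BJ)/def2-SVP in the gas phase. Keeping the same order, the next entry on our board is a 24.6 kcal/mol barrier in electronic energy above the complex of the two partners at B3LYP/6-31G(d)//B3LYP-D3(BJ)/def2-SVP in the gas phase. Beneath it we write a 27.2 kcal/mol barrier in electronic energy above the complex of the two partners at PBE0-D3(BJ)/def2-TZVP//B3LYP-D3(BJ)/def2-SVP in the gas phase. The last line for this saddle point is a 29.0 kcal/mol barrier in electronic energy above the complex of the two partners at ωB97X-D/6-311+G(d,p)//B3LYP-D3(BJ)/def2-SVP in the gas phase.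

What about the two ends of the path, with the five-membered ring of the product formed? The step comes with a reaction energy of -44.9 kcal/mol in electronic energy between the minima at the two ends of the path at B3LYP-D3(BJ)/def2-SVP in the gas phase. The next entry in the column is a reaction energy of -43.1 kcal/mol in electronic energy between the minima at the two ends of the path at B3LYP/6-31G(d)//B3LYP-D3(BJ)/def2-SVP in the gas phase. Below that we note a reaction energy of -38.7 kcal/mol in electronic energy between the minima at the two ends of the path at PBE0-D3(BJ)/def2-TZVP//B3LYP-D3(BJ)/def2-SVP in the gas phase. The column closes with a reaction energy of -44.9 kcal/mol in electronic energy between the minima at the two ends of the path at ωB97X-D/6-311+G(d,p)//B3LYP-D3(BJ)/def2-SVP in the gas phase. Outside that comparison, ωB97M-V/def2-TZVP, which benchmarks usually find more accurate, gives this step a barrier of 30.4 kcal/mol and a reaction energy of -38.9 kcal/mol on the same geometries.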